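Which bonds have to be made, and which have to give up order, in `COC(=O)C[C:9]#[N+:4][S-:7].CO[C:8](C)=[CH2:2]>>COC(=O)C[C:9]1=[N:4][S:7][CH2:2][C@:8]1(C)OC`? C9-C8 is a new bond, and S7-C2 is a new bond. C9-N4 drops to a double bond, and C8-C2 drops to a single bond. As drawn, N4 bears a formal positive charge and S7 a formal negative one. C9 carries the side chain with the ester group, C8 carries a methyl and a methoxy group, and C2 is a methylene end. Every atom of both molecules stays in the product, which contains a five-membered ring.

As drawn, from left to right, this step is a 1,3-dipolar cycloaddition of a nitrile sulfide to an alkene.

A sceptic asks two things before accepting any figure for this step. How high is the barrier? And what exactly is being called the barrier: which kind of energy, and which method applied to the same structures?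

Energies are given in electronic energy at ωB97M-V/def2-TZVP//B3LYP-D3(BJ)/def2-SVP in the gas phase, unless something else is named, and a barrier is counted from the separated molecules. For the saddle point of this step, the calculation has a barrier in electronic energy above the separated molecules at ωB97M-V/def2-TZVP//B3LYP-D3(BJ)/def2-SVP in the gas phase that comes to 14.8 kcal/mol.

What becomes of that figure once zero-point motion is counted? The computed answer is a barrier in electronic energy with zero-point energy above the separated molecules at ωB97M-V/def2-TZVP//B3LYP-D3(BJ)/def2-SVP in the gas phase that comes to 15.7 kcal/mol. And what of the thermal terms at constant pressure? Here the step shows a barrier in enthalpy above the separated molecules at ωB97M-V/def2-TZVP//B3LYP-D3(BJ)/def2-SVP in the gas phase that comes to 15.2 kcal/mol.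

Free energy is the next question, and it comes in four versions here. The first version is a barrier in free energy (harmonic, 1 atm) above the separated molecules at ωB97M-V/def2-TZVP//B3LYP-D3(BJ)/def2-SVP in the gas phase that comes to 29.1 kcal/mol. Does the handling of the low modes alter the answer? The second version is a barrier in free energy (low modes after Grimme, 1 atm) above the separated molecules at ωB97M-V/def2-TZVP//B3LYP-D3(BJ)/def2-SVP in the gas phase that comes to 29.7 kcal/mol.

There remains the reference state to be fixed. The standard state of a free energy for a dissolved substance is the reference concentration at which each species is taken to be present. The third version, on that reference, is a barrier in free energy (harmonic, 1 M) above the separated molecules at ωB97M-V/def2-TZVP//B3LYP-D3(BJ)/def2-SVP in the gas phase that comes to 27.2 kcal/mol. The fourth version is a barrier in free energy (low modes after Grimme, 1 M) above the separated molecules at ωB97M-V/def2-TZVP//B3LYP-D3(BJ)/def2-SVP in the gas phase that comes to 27.8 kcal/mol.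

One question is left: how much do these figures depend on the method, with the structures held fixed? With the saddle point and the minima on both sides kept as optimised at B3LYP-D3(BJ)/def2-SVP, the barrier in electronic energy above the separated molecules in the gas phase comes to 9.0 kcal/mol at B3LYP-D3(BJ)/def2-SVP, 12.8 kcal/mol at B3LYP-D3(BJ)/def2-TZVP, 14.3 kcal/mol at M06-2X/6-311+G(d,p), 13.2 kcal/mol at M06-2X/6-31G(d) and 14.8 kcal/mol at ωB97M-V/def2-TZVP. What is each shift against the level that supplied the geometries? First, in electronic energy in the gas phase, the change from B3LYP-D3(BJ)/def2-SVP to B3LYP-D3(BJ)/def2-TZVP//B3LYP-D3(BJ)/def2-SVP raises the barrier, counted from the separated molecules, by 3.8 kcal/mol. Second, in electronic energy in the gas phase, the change from B3LYP-D3(BJ)/def2-SVP to M06-2X/6-31G(d)//B3LYP-D3(BJ)/def2-SVP raises the barrier, counted from the separated molecules, by 4.2 kcal/mol. Third, in electronic energy in the gas phase, the change from B3LYP-D3(BJ)/def2-SVP to M06-2X/6-311+G(d,p)//B3LYP-D3(BJ)/def2-SVP raises the barrier, counted from the separated molecules, by 5.3 kcal/mol.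

Where does the step lead? The path ends with a -28.1 kcal/mol reaction energy in electronic energy between the minima at the two ends of the path at B3LYP-D3(BJ)/def2-SVP in the gas phase. It also ends with a -38.5 kcal/mol reaction energy in electronic energy between the minima at the two ends of the path at ωB97M-V/def2-TZVP//B3LYP-D3(BJ)/def2-SVP in the gas phase.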